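In the step `C[C:5](/[CH:4]=[N:2]/c1ccc([N+](=O)[O-])cc1)=[N+:9]=[N-:7]>>C[c:5]1[cH:4][n:2](-c2ccc([N+](=O)[O-])cc2)[n:7][n:9]1`, a methyl group sits on C5 and a single hydrogen on C4. N2 carries a phenyl ring with a nitro group in the para position. C5 also carries the diazo unit, with N9 bound to it and N7 at the open end; N9 bears the formal positive charge and N7 the formal negative one. C4 joins C5 to N2, and N2-C4 is drawn as a double bond.

Where can a new bond go? The atoms N2, C4, C5, N9 and N7 form an open chain of five atoms, with N2 at one end and N7 at the other. Both ends are nitrogens. A bond between them closes a ring, and the methyl group and the nitrophenyl group stay outside the chain.

What does the product look like? The product `C[c:5]1[cH:4][n:2](-c2ccc([N+](=O)[O-])cc2)[n:7][n:9]1` holds a five-membered ring of three nitrogens in a row and two carbons: N2, N7 and N9, then C5 and C4. The methyl group stays on C5, the hydrogen on C4 and the nitrophenyl group on N2. Reactant and product are isomers: one molecule goes in and one comes out.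

Which bonds change? One bond forms, N2-N7, and nothing breaks. C4-C5, a single bond in the reactant, gains double-bond character in the ring. N2-C4 and N9-N7, both double bonds in the reactant, lose double-bond character, and C5-N9 goes from double to aromatic as drawn. The formal charges of the diazo unit are gone in the product, and the nitro group keeps its own.

How high is the barrier to this ring closure?

No structure was relaxed in a solvent: each number there rests on single points at the gas-phase geometries and is set against the gas phase; energies are electronic, at B3LYP-D3(BJ)/def2-SVP, the barrier counted from the minimum at the reactant end of the path; 0.5 kcal/mol or less counts as about the same.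

For the closure between N2 and N7, the calculation finds a barrier of 6.9 kcal/mol in the gas phase.

Acetonitrile raises the barrier by 0.9 kcal/mol in the conductor-like model and raises it by 0.2 kcal/mol in SMD: the second counts as about the same as in the gas phase.

Toluene raises the barrier by 0.5 kcal/mol in the conductor-like model and lowers it by 0.2 kcal/mol in SMD: both count as about the same as in the gas phase.

In the conductor-like model the barrier comes out about the same in acetonitrile and in toluene: 0.4 kcal/mol apart.

By charge is meant the IAO charge.

The labelled atoms are the imine nitrogen N2, the imine carbon C4, the diazo carbon C5 and the diazo nitrogens N9 and N7; at them N2-N7 forms, C4-C5 gains double-bond character, N2-C4 and N9-N7 lose double-bond character, and C5-N9 goes from double to aromatic as drawn.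

Signs aside, the labelled atoms bear 0.27 e less charge at the transition state than at the reactant end of the path.

Of every 100 steps computed alike whose labelled atoms bear over 0.10 e less charge, signs aside, at the transition state, acetonitrile in the conductor-like model lowers the barrier in 31, leaves it about the same in 36 and raises it in 33: this step is one of the 33 with the higher barrier; in SMD acetonitrile leaves this step's barrier about the same.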